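`N#Cc1ccc([C@@H:6]2[CH:4]=[CH:8][CH2:2][C:7](=O)[O:3]2)cc1>>N#Cc1ccc(/[CH:6]=[CH:4]/[CH:8]=[CH2:2])cc1.O=[C:7]=[O:3]`

`O=C(C(F)(F)F)[C@H:6]1[CH:4]=[CH:8][CH2:2][C:7](=O)[O:3]1>>O=[C:7]=[O:3].O=C(C(F)(F)F)/[CH:6]=[CH:4]/[CH:8]=[CH2:2]`

One class holds both reactions shown: taken from left to right as drawn, either one is a retro-hetero-Diels-Alder loss of carbon dioxide from a 3,6-dihydro-2-pyranone to a diene.

Both reactions share one six-membered ring, which runs from C6 through C4, C8, C2, C7 and O3 back to C6, with a carbonyl oxygen on C7 and a double bond between C4 and C8. This ring molecule is all that stands on the left-hand side of the 4-cyanophenyl member and of the trifluoroacetyl member. On the right-hand side of each stand two molecules: carbon dioxide, which holds C7 and O3, and an open-chain diene, which holds C6, C4, C8 and C2, with C2 as a methylene end. The bonds C2-C7 and C6-O3 break, and the ring is gone. C4-C6 rises to a double bond, and C2-C8 rises to a double bond. O3-C7 also rises to a double bond. C8-C4 drops to a single bond.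

The changed group stands on C6, an atom whose bonds change. On the left-hand side, C6 is the ring carbon bonded to O3; on the right-hand side, it is the diene end opposite C2. In the 4-cyanophenyl member, a benzene ring is attached to C6 through one of its carbons, and the cyano group lies further off, at the para position of that benzene ring. In the trifluoroacetyl member, the carbonyl carbon of the group is attached to C6, and the trifluoromethyl group lies one atom further off.

Only the kind of energy changes; level and medium stay B3LYP-D3(BJ)/def2-SVP and the gas phase; which member has the lower, that is the more negative, reaction energy is said only for differences above 1.0 kcal/mol; either member's reaction energy is a difference between the separate, relaxed molecules of the two sides: right-hand side less left-hand side; the same structures, optimised at B3LYP-D3(BJ)/def2-SVP, are used for both kinds of energy, and the harmonic frequencies come from that level; the conditions behind a free energy are an ideal gas at 1 atm for each molecule, and 298.15 K; two product molecules have more free motion than the one reactant had, and only the free energy counts that gain of entropy.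

In electronic energy the 4-cyanophenyl member shows a reaction energy of -4.7 kcal/mol, the trifluoroacetyl member one of -5.4 kcal/mol; with a difference of 0.7 kcal/mol no lower member is named.

For the reaction energy in free energy the calculation returns -17.5 kcal/mol for the 4-cyanophenyl member and -20.4 kcal/mol for the trifluoroacetyl member: a difference of 2.9 kcal/mol, and the trifluoroacetyl member lies lower.

The difference, the trifluoroacetyl member's reaction energy less the 4-cyanophenyl member's, is itself a reaction energy: that of a formal exchange, the trifluoroacetyl member's reaction run forwards and the 4-cyanophenyl member's run backwards.

On going from electronic energy to free energy the reaction energy of the 4-cyanophenyl member shifts by -12.8 kcal/mol, the one of the trifluoroacetyl member by -15.0 kcal/mol; the difference between the two changes by 2.2 kcal/mol, from -0.7 kcal/mol to -2.9 kcal/mol.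

In this class, where 300 pairs of 247 reactions are counted, 0.5 kcal/mol is the median size of a difference's change, 14.4 kcal/mol that of a reaction energy's shift; in eight pairs out of ten the change is 1.2 kcal/mol or less; ranking is possible in electronic energy for 215 pairs: in free energy the ranking comes out the same in 176, opposite in 1, too close to call in 38; this pair was itself counted.

For one more pair from the class, no correction is applied: the difference in electronic energy is taken over in free energy, and eight times out of ten that misses by 1.2 kcal/mol or less; of the 215 ranked pairs the ranking survives in 176; for a single reaction energy the median shift is 14.4 kcal/mol, two times the difference's 0.5 kcal/mol or more; the counts compare one setting with the other and give no verdict on the harmonic treatment.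

This pair: a change of 2.2 kcal/mol in the difference, outside the 1.2 kcal/mol that covers eight pairs in ten; in electronic energy no lower member can be named, while in free energy the trifluoroacetyl member lies lower.

How often such an estimate holds was counted on some computed cases of the class; for further cases it may hold less often.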